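Bonds to make and break, read from `CS(=O)(=O)[C-:6]([N+:4](C)=[CH2:1])[C:8](C(F)(F)F)=[O:9]>>CS(=O)(=O)[C:6]1=[C:8](C(F)(F)F)[O:9][CH2:1][N:4]1C`: C1-O9 forms, and none breaks outright. The step drawn here, read from left to right, is a ring closure of an acyl azomethine ylide to a 4-oxazoline. In the reactant, N4 carries the formal positive charge and a methyl group, and it is double-bonded to the methylene carbon C1. C6, bonded to N4, carries the formal negative charge. Its two other partners are a methylsulfonyl group, attached through sulfur, and the carbonyl carbon C8. C8 bears a trifluoromethyl group and is double-bonded to the oxygen O9. Besides the new carbon-oxygen bond, three bonds change their drawn order: N4-C1 drops to a single bond, C8-O9 drops to a single bond, and C6-C8 rises to a double bond. The product is a neutral molecule with both formal charges gone, and its five-membered ring runs through C6, C8, O9, C1 and N4. The methylsulfonyl group stands on C6 and the trifluoromethyl group on C8, one at each end of the ring double bond. Every barrier is taken from the reactant at its lowest located minimum; the structures are the gas-phase ones throughout, and a solvent model is laid on them in single-point calculations; every barrier here is an electronic energy at B3LYP-D3(BJ)/def2-SVP. This step's barrier stands at 4.7 kcal/mol in the gas phase and at 6.7 kcal/mol in a conductor-like polarizable continuum model of toluene: the change of medium shifts the barrier by +2.0 kcal/mol. Looking at all 43 counted steps of this class, a median shift of +0.6 kcal/mol is found, and a span of +0.2 kcal/mol to +1.0 kcal/mol for eight of ten; this step is one of the counted; it lies above that span. When a further step of the class is taken up, its barrier in the gas phase plus 0.6 kcal/mol stands for the one in the conductor-like model of toluene; the margin on that is 0.4 kcal/mol, the farthest that the span runs from its median; such a margin leaves the continuum model's own error aside; the margin of this class is larger than half of its median shift (0.4 kcal/mol against 0.6 kcal/mol): in eight of ten counted steps the barrier shifts the same way, by +0.2 kcal/mol at one end and +1.0 kcal/mol at the other. This step's barrier by the rule is 4.7 kcal/mol plus 0.6 kcal/mol, which is 5.3 kcal/mol; the calculation in the conductor-like model of toluene gives 6.7 kcal/mol, a distance of 1.4 kcal/mol, outside the margin; had nothing been added, 2.0 kcal/mol would lie between the two.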